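Here is the problem as it is set. We take the step `C[C:8](C)=[C:9](N)/[CH:3]=[C:5](\C)N>>C[C:8]1(C)[C:9](N)=[CH:3][C:5]1(C)N`, in which an open chain with two double bonds becomes a four-membered ring. How high is the barrier, and what is the reaction energy? Barriers are counted from the reactant as the data set optimised it on its own; unless something else is named they are given in electronic energy, in the gas phase, at B3LYP-D3/TZVP. The RGD1 data set gives the energies, at B3LYP-D3/TZVP; ours, on the set's geometries, are the bond orders and charges, at B3LYP-D3(BJ)/def2-SVP; the set assigned the saddle point to this reaction with a trained classifier, and it reports no path followed from it at a DFT level.

Let us read the structures. In the reactant, C8 bears two methyl groups and is double-bonded to C9, which bears an amino group. C9 is single-bonded to C3, and C3 is double-bonded to C5, which bears a methyl group and an amino group. In the product, C5 and C8 are bonded, so a ring of four carbon atoms closes. The list of changes is then short. C5-C8 forms. C9-C8 drops to a single bond. C9-C3 rises to a double bond. C5-C3 drops to a single bond. The reacting atoms themselves make up the four-membered ring of the transition state, and nothing outside that ring changes its bonding.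

What would one say from the drawing alone? The forecaster pictured a thermal ring closure of four pi electrons, and it reasoned that the two chain ends would have to twist in the same sense to meet. The forecaster argued that both meeting carbons carry no hydrogen, so that bringing them close should be costly. It reasoned that the amino groups would stabilise the open chain through conjugation, and that the amino group on C5 would lose this in the ring. The forecaster concluded that the reactant should be pushed down and the product pushed up, so that the climb should be a tall one. It thought that the ends would reach bonding only when the twist has come a long distance, so that the new bond should still be long at the saddle point.

Now the questions, one at a time. How long is the new bond at the saddle point? The calculation gives C5-C8 measuring 2.24 Å at the transition state. On that distance: the forecast of 2.18 Å for C5-C8 came out 0.06 Å too short, which counts as a hit.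

How much of a bond is it there? A word on terms: by bond order is meant the Wiberg bond order in the IAO basis, by charge the IAO charge, at B3LYP-D3(BJ)/def2-SVP on the data set's geometries. The calculation gives a C5-C8 bond order of 0.42 at the transition state, and C5-C8 stands at 45% of its change in bond order. Around the rest of the ring we find a C9-C8 bond order of 1.22, a C9-C3 bond order of 1.50 and a C5-C3 bond order of 1.22. On where the saddle point stands between the two sides: this is a central transition state. The two carbons that meet carry a charge of -0.08 e on C8 at the transition state and a charge of 0.17 e on C5.

How high is the climb? The calculation gives a barrier of 35.6 kcal/mol in electronic energy at B3LYP-D3/TZVP in the gas phase (above the reactant as the data set optimised it on its own). On the barrier: the blind forecast of 44.0 kcal/mol for the barrier in electronic energy at B3LYP-D3/TZVP in the gas phase (above the reactant as the data set optimised it on its own) came out 8.4 kcal/mol too high.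

What does the ring cost against the open chain? The calculation gives a 13.8 kcal/mol reaction energy in electronic energy at B3LYP-D3/TZVP in the gas phase (between the molecules of the two sides, each as the data set optimised it on its own). For the ring opening, the way back, it gives a reverse barrier of 21.8 kcal/mol in electronic energy at B3LYP-D3/TZVP in the gas phase (above the product as the data set optimised it on its own).

The answer: a barrier of 35.6 kcal/mol in electronic energy at B3LYP-D3/TZVP in the gas phase (above the reactant as the data set optimised it on its own); a reaction energy of 13.8 kcal/mol in electronic energy at B3LYP-D3/TZVP in the gas phase (between the molecules of the two sides, each as the data set optimised it on its own).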